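`C/[CH:4]=[CH:3]/[C:1](N)=[CH2:9]`

An amino group sits on C1 and a methyl group on C4 in the open-chain diene of the reaction `C/[CH:4]=[CH:3]/[C:1](N)=[CH2:9]>>C[C@H:4]1[CH2:9][C:1](N)=[CH:3]1`. The steps of one class all share one pattern of changing bonds between the same elements; in this step a carbon-carbon bond forms, a carbon-carbon single bond becomes a double bond and two carbon-carbon double bonds become single bonds; the members are steps that start from one molecule, taken from a public data set and computed anew. For the class it counts which bonds change and which of them share an atom, nothing else in the molecule; no member has more than 10 non-hydrogen atoms. The reactant is a conjugated diene with a chain of five carbons: the terminal methylene carbon C9 is double-bonded to C1, C1 is single-bonded to C3, and C3 is double-bonded to C4, which carries the methyl group that ends the chain. The double bond C3-C4 is drawn trans, with the methyl group and C1 on opposite sides. Reactant and product are isomers, and the step is a ring closure within one molecule. The two ends of the diene, C4 and C9, are the atoms that join: C4-C9 forms as a new carbon-carbon single bond. C1-C9 drops to a single bond, C3-C4 drops to a single bond, and C1-C3 rises to a double bond. At the saddle point the reacting atoms C1, C3, C4 and C9 form a ring of four atoms. The product is a cyclobutene whose new ring carries the amino group on the alkene carbon C1, one hydrogen on C3, the methyl group and one hydrogen on the new stereocentre C4, and two hydrogens on C9. Geometries from B3LYP-D3(BJ)/def2-SVP; on them electronic energies in the gas phase, barriers from the minimum at the reactant end of the path. This step's barrier is 40.1 kcal/mol at B3LYP-D3(BJ)/def2-SVP and 40.8 kcal/mol at ωB97M-V/def2-TZVP: it moves by +0.7 kcal/mol. Of its class 388 steps are computed alike: for them that move has a median of +1.2 kcal/mol, and eight of ten lie between -0.1 kcal/mol and +2.5 kcal/mol: this step lies inside that span. Here the allowance outweighs the class's median move, +1.2 kcal/mol; what carries over to a next step computed alike is the barrier at B3LYP-D3(BJ)/def2-SVP plus the class's median, with an allowance of 1.3 kcal/mol, as an estimate of the barrier at ωB97M-V/def2-TZVP: eight of ten or more of the counted steps lay inside. With nothing added this step's barrier at B3LYP-D3(BJ)/def2-SVP lies 0.7 kcal/mol from the one at ωB97M-V/def2-TZVP; the class's median brings it to 41.3 kcal/mol, which is 0.5 kcal/mol off: within the allowance. This step is itself among the 388 steps counted.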